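What actually happens, bond by bond, in `c1coc(-[c:6]2nc[cH:9][n:3][n:7]2)n1.Clc1cccc([C:1]#[CH:2])c1>>Clc1cccc(-[c:1]2[cH:9]cn[c:6](-c3ncco3)[cH:2]2)c1.[N:7]#[N:3]`?

Let us begin with the drawing and see what sits on each reacting atom: partner A is `[cH:9]1cn[c:6](-c2ncco2)[n:7][n:3]1`, which bears N3, C6, N7 and C9, and partner B is `[CH:2]#[C:1]c1cccc(Cl)c1`, which bears C1 and C2. The ring of partner A has six members, three of them nitrogen. C6 carries the second, five-membered ring, which holds one oxygen and one nitrogen, and C6 is bonded to N7 and to the ring nitrogen that has no label. C9 carries a hydrogen and is bonded to N3, and N3 and N7 are bonded to each other. In partner B, C1 carries the chlorophenyl group and C2 carries a hydrogen.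

Now compare the two sides of the drawing. C9-C1 and C6-C2 form. C9-N3 and N7-C6 break, and N3 and N7 depart as `N#N`. The ring of `Clc1cccc(-c2ccnc(-c3ncco3)c2)c1` has six members, one of them nitrogen. As drawn, from left to right, this step is a Diels-Alder reaction of a triazine or pyridazine with an alkyne in which dinitrogen leaves in the same kinetic step. From the saddle point the path followed at this level leads down to the aromatic ring and dinitrogen and passes the bicyclic adduct's geometry without stopping at a minimum.

So what do the four bonds look like at the saddle point? The optimised structure has C9-C1 at 2.26 Å and C6-C2 at 2.06 Å and C9-N3 at 1.37 Å and N7-C6 at 1.40 Å at the transition state. The two ring bonds start out from C9-N3 at 1.33 Å at the reactant end of the path and N7-C6 at 1.34 Å.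

To compare the bonds, we need a measure. The charges are IAO charges and the bond orders are of Wiberg's kind, in the IAO basis, at B3LYP-D3(BJ)/def2-SVP. How far has each new bond come? C9-C1 has made 22% of its change in bond order at the transition state, and C6-C2 has made 29% of its change in bond order. And the two ring bonds that break? C9-N3 has made 14% of its change in bond order, and N7-C6 has made 17% of its change in bond order. Where, then, does the saddle point lie between the two ends? The four forming and breaking bonds have made 20% of their change in bond order on average, and the transition state is early. What about the sequence along the path? Along the path C9-N3 lags behind C6-C2, and along the path N7-C6 lags behind C9-C1. The path runs in two stages through a single transition state, with no minimum between them.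

Which motion carries the system across? The saddle point has a single imaginary frequency of 495i cm-1. In that motion, C6-C2 makes up 56% of the stretching of the four forming and breaking bonds in the imaginary mode, and C9-C1 makes up 40% of the stretching of the four forming and breaking bonds in the imaginary mode.

Which partner gives electrons? Partner B has given up 0.08 e of charge at the transition state, and partner A has taken up 0.08 e of charge at the transition state. Turning to the frontier orbitals, the gap from the HOMO of partner B to the LUMO of partner A at B3LYP-D3(BJ)/def2-SVP, 4.4 eV, is smaller than the gap from the HOMO of partner A to the LUMO of partner B at B3LYP-D3(BJ)/def2-SVP, 5.2 eV.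

Now we can ask about energies. Here the level is ωB97M-V/def2-TZVP//B3LYP-D3(BJ)/def2-SVP in the gas phase, energies are told in electronic energy and a barrier is measured from the separated molecules, save where something else is named. How high is the climb? The calculation gives a 22.4 kcal/mol barrier in electronic energy above the separated molecules at ωB97M-V/def2-TZVP//B3LYP-D3(BJ)/def2-SVP in the gas phase.

What does it cost to bend each partner into shape? In the calculation, the electronic distortion energy of partner B at B3LYP-D3(BJ)/def2-SVP in the gas phase, 11.6 kcal/mol, is smaller than that of partner A, 28.2 kcal/mol. Once the attraction between the bent partners is counted, the 28.2 kcal/mol of electronic energy to distort partner A, the 11.6 kcal/mol of electronic energy to distort partner B and the electronic interaction energy of -19.7 kcal/mol between them add up to the barrier of 20.1 kcal/mol in electronic energy above the separated molecules at B3LYP-D3(BJ)/def2-SVP in the gas phase.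

Where does the step end? The products lie at a reaction energy of -105.8 kcal/mol in electronic energy between the separate, relaxed molecules of the two sides at ωB97M-V/def2-TZVP//B3LYP-D3(BJ)/def2-SVP in the gas phase.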